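The reactant is an open chain in which one carbon carries two amino groups, a formyl group and a methylene group that ends in a second formyl group; the product is a five-membered lactone that keeps the diamino carbon in its ring: `NC(N)(C[CH:3]=O)[CH:8]=[O:5]>>NC1(N)C[C:3](=O)[O:5][CH2:8]1`. As drawn, C8-H3 and C3-O5 form and C3-H3 breaks, and the reacting atoms make a ring of four atoms at the transition state.

Reactant end of the path, transition state, product end: in that order, the Wiberg orders (IAO basis, at B3LYP-D3(BJ)/def2-SVP) of the bonds that change: C8-H3 0.00, 0.52, 0.94; C3-O5 0.01, 0.30, 1.05; C3-H3 0.90, 0.30, 0.01; C8-O5 1.93, 1.29, 0.94. C3-H3 is the formyl carbon-hydrogen bond at the end of the methylene arm, and C3-O5 is the ring carbon-oxygen bond of the lactone; at the transition state C3-H3, which breaks, has gone through 67% of its change in bond order, the most among the bonds that form or break, and C3-O5, which forms, through 28%, the least. The synchronicity at the transition state is 0.78: it is counted only over the bonds that form or break (C8-H3, C3-O5 and C3-H3), not over those that only change their order, and 1 would mean that all of them have gone through the same share of their change in bond order.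

Atom by atom, the IAO charge, at B3LYP-D3(BJ)/def2-SVP, in e at the reactant end of the path, the transition state, the product end: H3 0.09, 0.04, 0.14; C3 0.27, 0.46, 0.51; O5 -0.37, -0.57, -0.34; C8 0.24, 0.11, -0.06. O5 is the carbonyl oxygen of the formyl group attached directly to the diamino carbon, and it is the ring oxygen of the lactone in the product; O5 is more negative at the transition state than at either end of the path: by 0.20 e than at the reactant end, by 0.23 e than at the product end. C3 is the carbonyl carbon of the other formyl group, bonded to the methylene group and to its own oxygen on both sides of the reaction; on the way to the transition state C3 has become more positive by 0.19 e: the largest such shift among the named atoms. Reactant end of the path, transition state, product end: in that order, the sum of the Wiberg orders of the changing bonds that end at one atom: O5 (C3-O5 and C8-O5): 1.94, 1.59, 1.99, the transition state's the lowest of the three; C3 (C3-O5 and C3-H3): 0.91, 0.60, 1.06, the transition state's the lowest of the three. Where a labelled atom with two or more changing bonds is more negative at the transition state than at either end of the path, the sum of these bonds' orders is lowest at the transition state, by 0.10 or more against both ends, in 95 of every 100 such atoms in the steps computed for this set as this one was, neither lowest nor highest by that much in 5, and highest in 0; O5 belongs to the 95 with the lowest sum at the transition state.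

For the passage of H3 from one formyl carbon to the other in the same step as the ring closure at O5, the calculation gives a barrier of 54.8 kcal/mol in electronic energy above the minimum at the reactant end of the path at ωB97M-V/def2-TZVP//B3LYP-D3(BJ)/def2-SVP in the gas phase.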